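Student: When somebody quotes the barrier of this rearrangement, which number do they mean?

Tutor: Let us begin with the drawing, `FC(F)(F)[C:4]([S:8][CH2:7][CH:6]=[CH2:2])=[CH2:5]>>FC(F)(F)[C:4](=[S:8])[CH2:5][CH2:2][CH:6]=[CH2:7]`. The sulfur atom S8 links two carbon fragments. On one side stands C4, which bears the trifluoromethyl group and is doubly bonded to the methylene end C5. On the other side stands the allyl chain, from C7 through C6 to the methylene end C2. In the step C5-C2 forms and S8-C7 breaks. C4-S8 rises to a double bond, as does C7-C6, while C5-C4 drops to a single bond and so does C6-C2. The reacting atoms form a ring of six atoms at the saddle point, and its shape is a boat.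

A forecaster who saw the structures alone expected the boat shape to cost something against a chair. It reasoned that sulfur would ease the shift compared with an oxygen analogue. The trifluoromethyl group on C4 was thought to stabilise a partial negative charge on sulfur, which should trim the barrier. For the reaction energy, the forecaster reasoned that the carbon-sulfur double bond is weak and that the new carbon-carbon single bond is strong. It expected a net release of energy, which the trifluoromethyl group should trim further.

Now a convention is needed: the level is ωB97M-V/def2-TZVP//B3LYP-D3(BJ)/def2-SVP in the gas phase and the energies are given in electronic energy, unless something else is named; a barrier is counted from the reactant at its lowest located minimum. For this saddle point the calculation finds a barrier of 29.1 kcal/mol in electronic energy above the reactant at its lowest located minimum at ωB97M-V/def2-TZVP//B3LYP-D3(BJ)/def2-SVP in the gas phase. As to that height, the blind forecast of 33.0 kcal/mol for the barrier in electronic energy above the reactant at its lowest located minimum at ωB97M-V/def2-TZVP//B3LYP-D3(BJ)/def2-SVP in the gas phase came out 3.9 kcal/mol too high. The two sides of the step are separated by a reaction energy of -1.0 kcal/mol in electronic energy between the separate, relaxed molecules of the two sides at ωB97M-V/def2-TZVP//B3LYP-D3(BJ)/def2-SVP in the gas phase. The blind forecast of -8.0 kcal/mol for the reaction energy in electronic energy between the separate, relaxed molecules of the two sides at ωB97M-V/def2-TZVP//B3LYP-D3(BJ)/def2-SVP in the gas phase came out 7.0 kcal/mol too low.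

The same saddle point can be quoted in other kinds of energy. With the vibrational ground level included, going from electronic energy to electronic energy with zero-point energy at B3LYP-D3(BJ)/def2-SVP in the gas phase moves the barrier, counted from the reactant at its lowest located minimum, by 0.2 kcal/mol, which counts as about the same. The enthalpy of activation is the difference in heat content between the saddle point and the reactant, thermal terms included. Here it comes out as a barrier of 28.3 kcal/mol in enthalpy above the reactant at its lowest located minimum at ωB97M-V/def2-TZVP//B3LYP-D3(BJ)/def2-SVP in the gas phase. One step further, going from electronic energy to free energy (harmonic, 1 atm) at B3LYP-D3(BJ)/def2-SVP in the gas phase raises the barrier, counted from the reactant at its lowest located minimum, by 1.3 kcal/mol. With the low modes treated differently one has a barrier of 29.8 kcal/mol in free energy (low modes after Grimme, 1 atm) above the reactant at its lowest located minimum at ωB97M-V/def2-TZVP//B3LYP-D3(BJ)/def2-SVP in the gas phase.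

Next, keep the geometries and change the level: the barrier in electronic energy above the reactant at its lowest located minimum in the gas phase, always with the saddle point and the minima on both sides as optimised at B3LYP-D3(BJ)/def2-SVP, comes to 21.0 kcal/mol at B3LYP-D3(BJ)/def2-SVP, 22.5 kcal/mol at B3LYP/6-31G(d), 20.3 kcal/mol at B3LYP-D3(BJ)/6-31G(d), 29.5 kcal/mol at ωB97X-D/def2-TZVP and 29.1 kcal/mol at ωB97M-V/def2-TZVP. Against the geometry's own level, going from B3LYP-D3(BJ)/def2-SVP to ωB97X-D/def2-TZVP//B3LYP-D3(BJ)/def2-SVP, in electronic energy in the gas phase, raises the barrier, counted from the reactant at its lowest located minimum, by 8.6 kcal/mol. Among the other levels, going from B3LYP-D3(BJ)/def2-SVP to B3LYP/6-31G(d)//B3LYP-D3(BJ)/def2-SVP, in electronic energy in the gas phase, raises the barrier, counted from the reactant at its lowest located minimum, by 1.5 kcal/mol, and going from B3LYP-D3(BJ)/def2-SVP to B3LYP-D3(BJ)/6-31G(d)//B3LYP-D3(BJ)/def2-SVP, in electronic energy in the gas phase, moves the barrier, counted from the reactant at its lowest located minimum, by 0.7 kcal/mol, which counts as about the same.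

The standard state remains, and there the computed value is a barrier of 30.4 kcal/mol in free energy (harmonic, 1 M) above the reactant at its lowest located minimum at ωB97M-V/def2-TZVP//B3LYP-D3(BJ)/def2-SVP in the gas phase.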